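What could the forecaster see? It could see the drawn structures and the bonds that change, and nothing computed: no energy, no length, no bond order. The drawn step is `CC(C)(OC(F)(F)F)[C:7]#[CH:4].Cl[B:1](Cl)[Cl:8]>>CC(C)(OC(F)(F)F)/[C:7](=[CH:4]/[B:1](Cl)Cl)[Cl:8]`. The step drawn here, read from left to right, is a haloboration of an alkyne, boron and the halogen adding to one side over four centres. Partner A is `[CH:4]#[C:7]C(C)(C)OC(F)(F)F`, which bears C4 and C7, and partner B is `Cl[B:1](Cl)[Cl:8]`, which bears B1 and Cl8.

Start with what the drawing settles. C4 is the terminal alkyne carbon and still carries its hydrogen. C7 is the internal alkyne carbon, joined to a quaternary carbon with two methyl groups and an oxygen, and that oxygen bears a trifluoromethyl group. Boron B1 carries three chlorine atoms, and Cl8 is the one that travels. Two bonds form, C4-B1 and C7-Cl8, and one breaks, B1-Cl8.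

The drawing leaves the energy and the geometry of the passage open, and the forecaster had to reason toward both. The forecaster reasoned that the trifluoromethyl group would weaken the oxygen as a donor. It expected a somewhat electron-poor alkyne and a slightly harder attack by boron. Against that, the forecaster reasoned that boron would be a strong electrophile and that the four-centre step would avoid charge separation. From that balance the forecaster inferred a figure for the barrier. The forecaster pictured the boron-carbon bond to C4 forming ahead of the chloride transfer. It expected B1-Cl8 to be stretched modestly and C7-Cl8 to remain long, short of its final value. The forecaster concluded that boron-carbon progress and a lagging chloride shift would make the transition state central.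

Each of those claims needs a number, and the height of the climb comes at the head of the list. Unless something else is named, an energy here is an electronic energy at ωB97M-V/def2-TZVP on geometries from B3LYP-D3(BJ)/def2-SVP in the gas phase, and a barrier is counted from the separated molecules. What does it cost to bring the two molecules into the shape of the saddle point, and which partner pays more? The electronic distortion energy of partner A at B3LYP-D3(BJ)/def2-SVP in the gas phase, 16.5 kcal/mol, is smaller than that of partner B, 27.1 kcal/mol. Setting the attraction between them against both costs, the 16.5 kcal/mol of electronic energy to distort partner A, the 27.1 kcal/mol of electronic energy to distort partner B and the electronic interaction energy of -32.8 kcal/mol between them add up to the barrier of 10.8 kcal/mol in electronic energy above the separated molecules at B3LYP-D3(BJ)/def2-SVP in the gas phase. With the energy method named at the outset, the climb comes out as a 15.3 kcal/mol barrier in electronic energy above the separated molecules at ωB97M-V/def2-TZVP//B3LYP-D3(BJ)/def2-SVP in the gas phase. The blind forecast of 20.0 kcal/mol for the barrier in electronic energy above the separated molecules at ωB97M-V/def2-TZVP//B3LYP-D3(BJ)/def2-SVP in the gas phase came out 4.7 kcal/mol too high.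

And what waits at the far side of that saddle point? The step ends with a -19.9 kcal/mol reaction energy in electronic energy between the separate, relaxed molecules of the two sides at ωB97M-V/def2-TZVP//B3LYP-D3(BJ)/def2-SVP in the gas phase.

Now the geometry, one bond at a time. For the bond from boron to the terminal carbon, the optimised structure has C4-B1 measuring 1.70 Å at the transition state, beside C4-B1 measuring 1.54 Å at the product end of the path. The new bond to chlorine has C7-Cl8 measuring 1.74 Å, and the saddle point has C7-Cl8 measuring 2.55 Å at the transition state. The forecast of 2.50 Å for C7-Cl8 came out 0.05 Å too short, which counts as a hit. For the bond that breaks, the path opens with B1-Cl8 measuring 1.75 Å at the reactant end of the path, and then comes B1-Cl8 measuring 1.92 Å at the transition state. The forecast of 2.05 Å for B1-Cl8 came out 0.13 Å too long, which counts as a hit.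

Lengths leave one question open, the look of the saddle point. By bond order is meant the Wiberg bond order in the IAO basis, by charge the IAO charge, at B3LYP-D3(BJ)/def2-SVP. What do the atoms at the ends of the new carbon-chlorine bond carry? The calculation places -0.04 e on C7 at the reactant end of the path and 0.19 e on C7 at the transition state. The partner atom has -0.02 e on Cl8 at the reactant end of the path and -0.18 e on Cl8 at the transition state. What of the alkyne's own link? The saddle point shows a C4-C7 bond order of 2.17. How far has each of the three changing bonds travelled? C4-B1 stands at 62% of its change in bond order. For the two bonds at chlorine, C7-Cl8 stands at 16% of its change in bond order, and B1-Cl8 stands at 33% of its change in bond order. The three forming and breaking bonds have made 37% of their change in bond order on average. One further measure of the passage is a synchronicity of 0.66 at the transition state. The blind forecast that the transition state would be central does not hold: the transition state is early.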